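The forecaster could see the structures, the bonds that change, the level and the medium. It could see no number of the calculation. I start where it started. The step as drawn: `[H]/N=[CH:3]\[CH:1](N)[CH:2](C)[CH:4]=O>>[H]/N=[CH:3]\[CH:2](C)[CH:1](N)[CH:4]=O`. I read the atoms off one by one. C1 carries the amino group. C2 carries the methyl group. C3 is the imine carbon, and it sits on C1. C4 is the formyl carbon, and it sits on C2. C1-C3 and C2-C4 break. C1-C4 and C2-C3 form. So the imine carbon and the formyl carbon trade places across the central carbon-carbon bond. The four bonds trace a ring of four atoms.

Now the forecaster's reasoning, in short. It reasoned that the two breaking bonds would have to give way at the same time. It thought that neither migrating group could profit from the other until both were moving. It argued that each migrating carbon could take electron density into its pi bond while bridging. It expected the amino group on C1 and the methyl group on C2 to give further help. The forecaster concluded that the doubly bridged arrangement would still cost energy. It also reasoned that the swap would leave reactant and product close in energy. It thought that only the placement of the amino and methyl groups would set them apart. The transition state should then sit near the midpoint. It expected C1-C3 and C1-C4 both to be stretched at that point, with the forming bond the longer one. The amino-bearing C1 should release C3 more readily than it accepts C4.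

I turn to the calculation and commit to one convention: what follows is electronic energy at ωB97M-V/def2-TZVP on geometries from B3LYP-D3(BJ)/def2-SVP in the gas phase wherever nothing else is named, with each barrier counted from the minimum at the reactant end of the path. I take the energy of the climb now. The calculated climb comes out as a 97.1 kcal/mol barrier in electronic energy above the minimum at the reactant end of the path at ωB97M-V/def2-TZVP//B3LYP-D3(BJ)/def2-SVP in the gas phase. The blind forecast of 48.0 kcal/mol for the barrier in electronic energy above the minimum at the reactant end of the path at ωB97M-V/def2-TZVP//B3LYP-D3(BJ)/def2-SVP in the gas phase lies 49.1 kcal/mol under the calculated value. Then the balance of the step. The calculation has a reaction energy of -1.2 kcal/mol in electronic energy between the minima at the two ends of the path at ωB97M-V/def2-TZVP//B3LYP-D3(BJ)/def2-SVP in the gas phase.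

Next, the saddle point itself. It carries a single imaginary frequency of 908i cm-1. I go to the forming bond on C1. The optimised structure has a C1-C4 distance of 1.69 Å at the transition state. The forecast of 2.12 Å for C1-C4 is 0.43 Å longer than the calculated value. The path ends with a C1-C4 distance of 1.52 Å at the product end of the path. Now the breaking bond on C1. It enters with a C1-C3 distance of 1.53 Å at the reactant end of the path. The saddle point has a C1-C3 distance of 1.71 Å at the transition state. The forecast of 2.05 Å for C1-C3 is 0.34 Å longer than the calculated value. I set the rest of the ring beside these. C1-C4 at the transition state, 1.69 Å, and C2-C3, 1.70 Å, are about the same. C1-C3 at the transition state, 1.71 Å, is longer than C2-C4, 1.64 Å.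

How far has each bond come? I need the yardstick for that: the charges are IAO charges and the bond orders are of Wiberg's kind, in the IAO basis, at B3LYP-D3(BJ)/def2-SVP. C1-C4 has covered 64% of the way to its product bond order at the transition state, and C2-C3 has covered 62% of the way to its product bond order. C1-C3 has covered 39% of the way to its product bond order, and C2-C4 has covered 30% of the way to its product bond order. By these bond orders, the forecast that C1 would release C3 more readily than it accepts C4 does not hold. On average the four forming and breaking bonds stand at 48% of their change in bond order. The calculation assigns a synchronicity of 0.81 at the transition state. The path runs in one stage. One question remains: where does the saddle point stand? The blind forecast that the transition state would be central holds: the transition state is central.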